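Notes on this one, structures only to begin with. In `c1ccc([C:10]2=[CH:3][C:8](=[O:2])[C:1](=[O:7])[O:5]2)cc1>>c1ccc([C:10]([CH:3]=[C:8]=[O:2])=[O:5])cc1.[C-:1]#[O+:7]` a phenyl group sits on C10, a single hydrogen on C3, a carbonyl oxygen O2 on C8 and a second carbonyl oxygen O7 on C1, and C8 and C1 are directly bonded carbonyl carbons. O5 is the ring oxygen, bonded to C1 on one side and to C10 on the other. The ring as drawn has five atoms: O5, C1, C8, C3 and C10. Its one carbon-carbon double bond is C3-C10.

Now the right-hand side. There are two products: `[O:2]=[C:8]=[CH:3][C:10](=[O:5])c1ccccc1`, which still holds the phenyl group, and `[C-:1]#[O+:7]`, carbon monoxide, made of C1 and O7 alone. To get there C1 has to come off the ring, and two bonds tie it in: O5-C1 breaks and C1-C8 breaks. Those are the two bonds lost in this step, and nothing new is joined: every pair of atoms bonded on the right is already bonded on the left.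

The rest is a reshuffling of bond orders along what remains of the ring. O5 starts with two single bonds; with C1 gone it holds on to C10 alone, and O5-C10 rises to a double bond, a ketone carbonyl next to the phenyl group. C10 stays at four bonds, and C3-C10 drops to a single bond. C3 keeps its hydrogen, and C8-C3 rises to a double bond. C8 ends with two double bonds, one to C3 and one to O2: a ketene carbon. C1 leaves with O7, and C1-O7 ends as the triple bond of carbon monoxide, drawn with a formal minus on C1 and a formal plus on O7. An open chain now runs from O5 through C10 and C3 to C8 and O2. All of this passes over one saddle point. How high is it?

No structure was relaxed in a solvent: each number there rests on single points at the gas-phase geometries and is set against the gas phase; energies are electronic, at B3LYP-D3(BJ)/def2-SVP, the barrier counted from the minimum at the reactant end of the path; 0.5 kcal/mol or less counts as about the same. For this ring opening the calculation gives a barrier of 28.5 kcal/mol in the gas phase. For acetonitrile, the conductor-like model raises the barrier by 3.5 kcal/mol; SMD raises it by 4.7 kcal/mol. For toluene, the conductor-like model raises the barrier by 1.9 kcal/mol; SMD raises it by 3.1 kcal/mol. Of the two solvents in the conductor-like model, acetonitrile gives the higher barrier, by 1.6 kcal/mol. Charges are IAO charges. The labelled atoms are the ring atoms O5, C1, C8, C3 and C10 plus the two carbonyl oxygens O2 and O7; O5-C1 and C1-C8 break, O5-C10 and C8-C3 rise to double bonds, C3-C10 drops to a single bond, C1-O7 ends as a triple bond, and O2-C8 is drawn double on both sides. Signs aside, the labelled atoms bear about as much charge at the transition state as at the reactant end of the path. In every 100 steps computed alike whose labelled atoms bear about as much charge, signs aside, at the transition state, acetonitrile in the conductor-like model lowers the barrier in 48, raises it in 17 and leaves it about the same in 35: this step belongs to the 17 with the higher barrier; in SMD acetonitrile raises this step's barrier.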